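Which bonds have to be made and broken in `O=[C:7]([N:9]=[N+:4]=[N-:5])[c:3]1ccccc1Oc1ccccc1>>[N:5]#[N:4].O=[C:7]=[N:9][c:3]1ccccc1Oc1ccccc1`? C3-N9 forms, while C3-C7 and N9-N4 break. C7-N9 rises to a double bond, and N4-N5 goes from the double bond drawn in the azide to the triple bond of dinitrogen.

What does the starting structure hold? The acyl azide `[N-:5]=[N+:4]=[N:9][C:7](=O)[c:3]1ccccc1Oc1ccccc1` has the carbonyl carbon C7 bonded to three neighbours: its oxygen, the ring carbon C3 and the azide nitrogen N9. The azide is a chain of three nitrogens, N9, N4 and N5, with a formal positive charge on N4 and a formal negative charge on N5. C3 belongs to a benzene ring of six carbons. The ring carbon next to C3 bears the oxygen of a phenoxy group, and that oxygen joins a second benzene ring.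

Where does each fragment end up? The pair N4 and N5 leaves as `N#N`. Everything else stays in one molecule, the isocyanate `O=[C:7]=[N:9][c:3]1ccccc1Oc1ccccc1`. There, C7 is bonded to its oxygen and to N9 by double bonds, and N9 carries the ring at C3. The ring has therefore changed its point of attachment: C3 trades its bond to C7 for a bond to N9.

What stays as it was? The phenoxy oxygen keeps its bonds to both rings, and the carbonyl oxygen stays on C7. The formal charges on N4 and N5 are absent from both products as drawn.

How many steps does this take? The calculation treats all five bond changes as a single step, with one saddle point between the acyl azide and the two products.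

How high is that saddle point?

Each number in a solvent rests on single points at the gas-phase geometries, in electronic energy at B3LYP-D3(BJ)/def2-SVP, and is set against the gas phase; the barrier is counted from the minimum at the reactant end of the path; up to 0.5 kcal/mol counts as about the same.

The calculation gives this step a barrier of 36.3 kcal/mol in the gas phase.

For acetonitrile, the conductor-like model lowers the barrier by 1.1 kcal/mol; SMD lowers it by 1.0 kcal/mol.

For toluene, the conductor-like model lowers the barrier by 0.6 kcal/mol; SMD lowers it by 0.6 kcal/mol.

In the conductor-like model the barrier comes out about the same in acetonitrile and in toluene: 0.5 kcal/mol apart.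

The charges are IAO charges.

The labelled atoms are the ring carbon C3, the carbonyl carbon C7 and the three azide nitrogens N9, N4 and N5; at them C3-N9 forms, C3-C7 and N9-N4 break, C7-N9 rises to a double bond and N4-N5 becomes a triple bond.

The labelled atoms bear 0.38 e less charge, whatever its sign, at the transition state than at the reactant end of the path.

Take 100 steps computed alike whose labelled atoms bear over 0.10 e less charge, signs aside, at the transition state: acetonitrile in the conductor-like model lowers the barrier in 31 of them, leaves it about the same in 36 and raises it in 33; this step is among the 31 with the lower barrier; in SMD acetonitrile lowers this step's barrier. With the geometries unchanged, a better level, ωB97M-V/def2-TZVP, gives this step a gas-phase barrier of 28.1 kcal/mol.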